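`[H]/N=C\[NH:5][CH2:8][NH:1][C:9]#N`

Make and break: that is the job at N5-C9, N1-C9 and C8-N5 in this step, `[H]/N=C\[NH:5][CH2:8][NH:1][C:9]#N>>[NH:1]=[CH2:8].[H]/N=C\[NH:5][C:9]#N`. This step is classed by the bonds that change in it: a carbon-nitrogen bond forms, two carbon-nitrogen bonds break and a carbon-nitrogen single bond becomes a double bond; the other members are steps that start from one molecule, taken from a public data set and computed anew, that share this pattern. In the steps of one class the same bonds change and the same ones share an atom; the members have at most 10 non-hydrogen atoms. What do you start from? One open chain, `[H]/N=C\[NH:5][CH2:8][NH:1][C:9]#N`. Read it from the left: an imine nitrogen with one hydrogen, joined by a double bond to a carbon that bears one hydrogen and a single bond to N5. N5 bears one hydrogen and links that carbon to C8, a methylene carbon with two hydrogens. C8 is joined to N1, which bears one hydrogen and the cyano carbon C9, and C9 carries a triple bond to its own nitrogen. What has to happen to the cyano carbon? N5-C9 forms and N1-C9 breaks, in the same step. What happens to the chain? C8-N5 breaks as well, and the chain is cut in two. Where do the reacting atoms stand at the saddle point? N5, C8, N1 and C9 form a ring of four atoms there. And what comes out? C8-N1 rises to a double bond, and that pair leaves as `[CH2:8]=[NH:1]`, with one hydrogen on N1 and two on C8. The other molecule is `[H]/N=C\[NH:5][C:9]#N`, where N5 bears C9 in the place of C8. Barriers from the minimum at the reactant end of the path, in electronic energy, in the gas phase, on geometries optimised at B3LYP-D3(BJ)/def2-SVP. From B3LYP-D3(BJ)/def2-SVP to ωB97M-V/def2-TZVP this step's barrier goes from 78.2 kcal/mol to 79.8 kcal/mol: by +1.6 kcal/mol. Of its class 162 steps are computed alike: for them that move has a median of +0.1 kcal/mol, and eight of ten lie between -2.4 kcal/mol and +4.5 kcal/mol: this step lies inside that span. In the median the class hardly moves, by +0.1 kcal/mol: what matters is the allowance; the barrier at ωB97M-V/def2-TZVP of a next step computed alike is estimated by its barrier at B3LYP-D3(BJ)/def2-SVP with the class's median added, give or take 4.4 kcal/mol: of the steps counted, eight of ten or more bear that out. With nothing added this step's barriers at B3LYP-D3(BJ)/def2-SVP and at ωB97M-V/def2-TZVP lie 1.6 kcal/mol apart; the class's median added gives a sum of 78.3 kcal/mol, 1.5 kcal/mol away: within the allowance. The 162 steps counted include this step.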